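Begin with the groups, as drawn in `CC[N+:7](=[CH2:6])[O-:3].C[C:5](C)=[CH:9]CC#N>>CC[N:7]1[CH2:6][C:5](C)(C)[C@H:9](CC#N)[O:3]1`. N7 carries an ethyl group and a formal positive charge. It stands between the methylene carbon C6 and O3, which carries a formal negative charge. In the other molecule, C5 bears two methyl groups, and C9 bears one hydrogen and a cyanomethyl group.

Which bonds have to change? The product links C6 to C5 and O3 to C9, so C6-C5 forms and O3-C9 forms. C6-N7 drops to a single bond, and C5-C9 drops to a single bond. A ring of five atoms closes, with N7, C6, C5, C9 and O3 as its members.

The step drawn here, read from left to right, is a 1,3-dipolar cycloaddition of a nitrone to an alkene.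

The saddle point on this path is exo, and its reacting atoms form a ring of five. How high does it stand? That question has several correct answers, so its terms come first. For this text, unless the sentence names something else, read every energy as electronic energy at ωB97M-V/def2-TZVP on geometries from B3LYP-D3(BJ)/def2-SVP in the gas phase and every barrier as measured from the separated molecules. On those terms, the calculation assigns the step a barrier that comes to 12.7 kcal/mol above the separated molecules, in electronic energy at ωB97M-V/def2-TZVP//B3LYP-D3(BJ)/def2-SVP in the gas phase.

What happens to that number when the geometries stay and the level of theory changes? On the geometries optimised at B3LYP-D3(BJ)/def2-SVP, the saddle point's and those of the minima on both sides, the barrier in electronic energy above the separated molecules in the gas phase comes to 7.1 kcal/mol at B3LYP-D3(BJ)/def2-SVP, 11.1 kcal/mol at M06-2X/6-311+G(d,p), 12.5 kcal/mol at ωB97X-D/6-311+G(d,p), 9.4 kcal/mol at ωB97X-D/def2-SVP and 12.7 kcal/mol at ωB97M-V/def2-TZVP.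

How far does each of these stand from the level that made the geometries? Take first the calculation that keeps the basis set of those geometries. Set against B3LYP-D3(BJ)/def2-SVP, ωB97X-D/def2-SVP//B3LYP-D3(BJ)/def2-SVP raises the barrier, counted from the separated molecules, by 2.3 kcal/mol; both barriers are in electronic energy in the gas phase. Now take the two calculations that share another basis set. Set against B3LYP-D3(BJ)/def2-SVP, M06-2X/6-311+G(d,p)//B3LYP-D3(BJ)/def2-SVP raises the barrier, counted from the separated molecules, by 4.0 kcal/mol; both barriers are in electronic energy in the gas phase. The second of that pair gives its own shift. Set against B3LYP-D3(BJ)/def2-SVP, ωB97X-D/6-311+G(d,p)//B3LYP-D3(BJ)/def2-SVP raises the barrier, counted from the separated molecules, by 5.4 kcal/mol; both barriers are in electronic energy in the gas phase.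

What does a continuum in place of the gas phase do to the barrier? Two solvents appear, each with two models. For the first solvent, going from the gas phase to a conductor-like polarizable continuum model of acetonitrile at B3LYP-D3(BJ)/def2-SVP, in electronic energy, raises the barrier, counted from the separated molecules, by 3.7 kcal/mol. With its second model, going from the gas phase to the SMD (solvation model based on density) continuum model of acetonitrile at B3LYP-D3(BJ)/def2-SVP, in electronic energy, raises the barrier, counted from the separated molecules, by 3.3 kcal/mol. For the other solvent, going from the gas phase to a conductor-like polarizable continuum model of toluene at B3LYP-D3(BJ)/def2-SVP, in electronic energy, raises the barrier, counted from the separated molecules, by 2.0 kcal/mol. With its second model, going from the gas phase to the SMD (solvation model based on density) continuum model of toluene at B3LYP-D3(BJ)/def2-SVP, in electronic energy, raises the barrier, counted from the separated molecules, by 2.4 kcal/mol.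

Where does the step lead, once the ring of `CCN1CC(C)(C)[C@H](CC#N)O1` stands? The step shows a -21.0 kcal/mol reaction energy between the minima at the two ends of the path, in electronic energy at B3LYP-D3(BJ)/def2-SVP in the gas phase. The path ends with a -27.9 kcal/mol reaction energy between the minima at the two ends of the path, in electronic energy at ωB97M-V/def2-TZVP//B3LYP-D3(BJ)/def2-SVP in the gas phase.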